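Start with the drawing, `C1CC[C:9]2(C1)[O:8][O:4][O:2][CH2:1]2>>[O:2]=[CH2:1].C1CC[C:9](=[O+:8][O-:4])C1`, and ask what sits on the carbons that react. As drawn, from left to right, this step is a cycloreversion of a primary ozonide to a carbonyl oxide and a carbonyl compound. What does C9 carry? It carries O8, C1 and two carbons of a cyclopentane ring, a spiro centre shared by both rings. C1 is a methylene end, bonded to O2 and C9 and bearing two hydrogens. The other ring has five members, C9, O8, O4, O2 and C1, with its three oxygens in an unbroken chain. Which bonds change? C9-C1 breaks and O4-O2 breaks. C9-O8 rises to a double bond, and O2-C1 rises to a double bond. What do you get? O2 and C1 leave as formaldehyde. The cyclopentane ring now bears at C9 a double bond to O8, which carries a positive charge, and O4 carries a negative charge.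

Geometries from B3LYP-D3(BJ)/def2-SVP; on them electronic energies in the gas phase, barriers from the reactant at its lowest located minimum. +0.5 kcal/mol: by so much this step's barrier moves from B3LYP-D3(BJ)/def2-SVP, 13.9 kcal/mol, to B3LYP-D3(BJ)/def2-TZVP, 14.4 kcal/mol. The class's own record, 31 steps computed alike: a median move of +0.5 kcal/mol, eight of ten from -0.2 kcal/mol to +1.3 kcal/mol: this step lies inside that span. The class's median move is small, +0.5 kcal/mol, so it is the allowance that counts; for a next step of this class computed alike, add the class's median to its barrier at B3LYP-D3(BJ)/def2-SVP and allow 0.8 kcal/mol either way for the barrier at B3LYP-D3(BJ)/def2-TZVP: it held in eight of ten or more of these steps. Left as it stands, this step's 13.9 kcal/mol at B3LYP-D3(BJ)/def2-SVP lies 0.5 kcal/mol from its barrier at B3LYP-D3(BJ)/def2-TZVP; once the median is added the distance is 0.0 kcal/mol (the sum: 14.4 kcal/mol): within the allowance. This step is one of the 31 steps counted.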